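I start with the drawn step: `CN1CCN(c2nc(N)c(Cl)[c:5]([Cl:1])n2)CC1.Fc1cc[c:8]([O-:6])cc1>>CN1CCN(c2nc(N)c(Cl)[c:5]([O:6][c:8]3ccc(F)cc3)n2)CC1.[Cl-:1]`. What sits around the reacting atoms? The substrate has a six-membered ring with two ring nitrogens. The reacting carbon is C5, and it bears Cl1. One neighbour of C5 is a ring nitrogen. The other neighbour is a ring carbon with a second chlorine. The next ring carbon along bears the amino group. The carbon between the two ring nitrogens bears a piperazine ring, with a methyl group on its other nitrogen. The 4-fluorophenoxide carries its negative charge on O6, and O6 sits on C8. Its fluorine stands para to O6.

Which bonds must change? C5-O6 forms. C5-Cl1 breaks. Cl1 leaves as chloride. The drawing shows an attack by an anion on an aromatic carbon that bears a halogen.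

What should the structures lead one to expect? The forecaster reasoned that both ring nitrogens could take up negative charge. It reasoned that the amino group and the piperazinyl nitrogen would oppose that charge by pushing electron density into the ring. The forecaster judged that the phenoxide would have to give up its contact with the amino group to reach C5. It expected a single saddle point with no stable addition intermediate. The forecaster pictured oxygen largely bound to C5 and the carbon-chlorine bond clearly stretched. It expected the deactivated ring and the fluorine-substituted nucleophile to add to the barrier.

I go to the saddle point now. The optimised structure has 1.89 Å for C5-O6 and 1.78 Å for C5-Cl1 in the transition structure. The guess of 1.87 Å for C5-O6 proved 0.02 Å too short. For the breaking bond, the guess of 2.02 Å for C5-Cl1 ended up 0.24 Å too long. I want the two outer pictures beside this one. On the reactant side I find C5-Cl1 at 1.74 Å at the path's start. In the product I find C5-O6 at 1.37 Å in the path's last minimum.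

Next I ask how far each bond has changed. GFN2-xTB gave both the charges and the Wiberg bond orders. I read C5-O6 with a bond order of 0.39 in the transition structure and C5-Cl1 with a bond order of 0.90.

Which partner gives electrons? The 4-fluorophenoxide has given up charge at the saddle point, and the substrate has taken up charge at the transition state.

Now the height. I fix what the energies mean. The scale is gas-phase electronic energy, from the complex of both partners, except where stated. A neural network potential named OrbMol v2 provided both geometries and energies. I commit to the height: the step needs a barrier of 20.4 kcal/mol. The blind forecast of 19.0 kcal/mol for the barrier came out 1.4 kcal/mol too low. One initial conformer lies behind the barrier.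

Where does the step finish? It closes with a -21.5 kcal/mol reaction energy between the two end minima, with the products still together as one complex. The potential was built to copy ωB97M-V/def2-TZVPD. One shift fitted to DFT on similar steps lowered the energy of the saddle point by three tenths of a kcal/mol.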